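The bonds to be made and broken are named by the atom labels of the reaction as drawn, `C[C:4](N)=[O:1].C[CH:3](C)[CH:5]=O>>C[C:4](N)([O:1][CH:5]=O)[CH:3](C)C`. What changes in this step is this: a carbon-carbon bond forms, a carbon-oxygen bond forms, a carbon-carbon bond breaks and a carbon-oxygen double bond becomes a single bond; the class of this step holds steps that start from two molecules, taken from a public data set and computed anew, that share one pattern of such changes with it. Membership goes by the changing bonds and by which of them share an atom, not by what else the molecules bear; the largest member has 10 non-hydrogen atoms. One molecule is acetamide and the other is isobutyraldehyde. In acetamide, the amide carbon C4 bears a methyl group and an amino group and is doubly bonded to the oxygen O1. In isobutyraldehyde, C3 bears two methyl groups and one hydrogen and is joined to the aldehyde carbon C5, which carries a hydrogen of its own and a doubly bonded oxygen. C3-C5 breaks, and each of its two carbons takes a new partner from the amide. C3-C4 forms, joining C3 to the amide carbon, and C5-O1 forms, joining the aldehyde carbon to the amide oxygen. C4-O1 drops to a single bond in the same step. At the saddle point the reacting atoms form a ring of four atoms: C3, C4, O1 and C5. In the product C4 bears the methyl group, the amino group, the isopropyl group through C3, and O1, and O1 is the single-bonded link to C5, whose hydrogen and doubly bonded oxygen complete a formate ester. One level throughout, B3LYP-D3(BJ)/def2-SVP, geometries and harmonic frequencies included; 298.15 K, ideal gases at 1 atm each; in this class two molecules meet at the saddle point; each barrier is taken from the separated molecules. The Gibbs free energy of activation is the electronic barrier plus the changes in zero-point energy and thermal enthalpy, plus the entropy term, which is minus the temperature times the change in entropy. This step's barrier goes from 64.9 kcal/mol in electronic energy to 80.8 kcal/mol in free energy: by +15.9 kcal/mol. At the saddle point the two partners travel and tumble as one body; the free motion that is lost shows in the entropy term, +15.8 kcal/mol by itself. 72 steps counted for the class: a median correction of +13.2 kcal/mol, four in five between +11.1 kcal/mol and +15.2 kcal/mol; this step's correction lies over that range. With 13.2 kcal/mol added, the electronic barrier met the barrier in free energy within 2.1 kcal/mol in at least four of five counted steps; the same serves for a further step of the class. Applied here the rule yields 78.1 kcal/mol, the calculation 80.8 kcal/mol; that leaves 2.7 kcal/mol, which is outside the margin.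

How often such an estimate holds was counted on some computed cases of the class; for further cases it may hold less often.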